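Which bonds have to be broken in this step, `CC[C@@:3]1(c2ccccc2Cl)[CH2:8][C:9](=O)[O:1]1>>CC[C:3](c1ccccc1Cl)=[CH2:8].O=[C:9]=[O:1]`, and what does each atom end up bonded to?

The step drawn here, read from left to right, is a loss of carbon dioxide from a beta-lactone ([2+2] cycloreversion to an alkene).

The bonds to break are C8-C9 and C3-O1. Both belong to the four-membered ring of the reactant, whose members run C3, C8, C9, O1 and back to C3. C9 is the carbonyl carbon of the lactone: it carries a doubly bonded oxygen outside the ring and a single bond to the ring oxygen O1. C8 is a methylene group between C3 and C9. C3 is a stereocentre as drawn, and beyond its two ring bonds it bears an ethyl group and a phenyl ring with chlorine on the carbon next to the point of attachment. In the alkene, C3-C8 rises to a double bond, C8 is a terminal methylene, and C3 is no longer a stereocentre. In carbon dioxide, O1-C9 rises to a double bond, and C9 holds two doubly bonded oxygens.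

The structures are the gas-phase ones throughout, and a solvent model is laid on them in single-point calculations; barriers are heights above the reactant at its lowest located minimum; all barriers rest on electronic energies from B3LYP-D3(BJ)/def2-SVP.

This step has a barrier of 35.8 kcal/mol in the gas phase and one of 31.6 kcal/mol in a conductor-like polarizable continuum model of acetonitrile, and the shift is -4.2 kcal/mol.

With 172 steps of this class counted, the shifts centre on a median of -4.1 kcal/mol, with eight of ten inside -6.8 kcal/mol to -0.6 kcal/mol; this step is one of the counted; it lies within that span.

For a further step that belongs to this class, its barrier in the gas phase less 4.1 kcal/mol stands for the one in the conductor-like model of acetonitrile, the margin being 3.5 kcal/mol, the span's greatest distance from the median; the margin is as wide as the shift scatters in the class and says nothing of a model's accuracy; more than half of the median shift is margin here (3.5 kcal/mol of 4.1 kcal/mol): the direction carries to a further step, the size much less so.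

Taking this step as the case, 35.8 kcal/mol less 4.1 kcal/mol is 31.7 kcal/mol; computed in the conductor-like model of acetonitrile, the barrier is 31.6 kcal/mol, a distance of 0.1 kcal/mol, inside the margin; the barrier in the gas phase, left as it is, lies 4.2 kcal/mol from the value computed in the conductor-like model of acetonitrile.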